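`Fc1ccc([C:7]#[N+:8][CH2-:1])cc1.FC(F)(F)OC[C:9]#[CH:4]`

How high is the barrier of this step, when one saddle point can be quoted as so many different numbers?

Let us start with what sits on the reacting atoms. In the first molecule, C7 bears a para-fluorophenyl ring and is joined through N8 to the methylene end C1. N8 carries a formal positive charge and C1 a formal negative one. In the second molecule, C4 is the terminal alkyne carbon with its hydrogen, and C9 bears a methylene group linked through oxygen to the trifluoromethyl group. Here is the step as drawn: `Fc1ccc([C:7]#[N+:8][CH2-:1])cc1.FC(F)(F)OC[C:9]#[CH:4]>>Fc1ccc([C:7]2=[N:8][CH2:1][C:9](COC(F)(F)F)=[CH:4]2)cc1`. The bonds C7-C4 and C1-C9 form. The product as drawn holds a five-membered ring.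

As drawn, from left to right, this step is a 1,3-dipolar cycloaddition of a nitrile ylide to an alkyne.

Before any calculation, one would expect a reactive dipole. The forecaster reasoned that the charge separation in it was poorly stabilised. It thought the fluorophenyl group would offer only modest delocalisation. It reasoned that the alkyne substituent should lower the acceptor orbital slightly. It expected the terminal carbon to leave the approach of the aryl-bearing end open. The forecaster inferred its barrier estimate from these points. The forecaster reasoned that two strong sigma bonds would be made at the expense of one alkyne pi bond and the weak ylide pi system. It concluded that turning an energetic dipole and an alkyne into a stable heterocycle should release energy.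

Now we need a common footing for the energies. What follows is electronic energy at ωB97M-V/def2-TZVP on geometries from B3LYP-D3(BJ)/def2-SVP in the gas phase wherever nothing else is named, with each barrier counted from the separated molecules. For the bare climb, the calculation gives a barrier of 5.8 kcal/mol in electronic energy above the separated molecules at ωB97M-V/def2-TZVP//B3LYP-D3(BJ)/def2-SVP in the gas phase. The blind forecast of 7.0 kcal/mol for the barrier in electronic energy above the separated molecules at ωB97M-V/def2-TZVP//B3LYP-D3(BJ)/def2-SVP in the gas phase was 1.2 kcal/mol too high, which counts as a hit.

That is only the first kind of energy, so let us walk through the others. Zero-point energy is the vibrational energy that a molecule keeps even at absolute zero. With that term included, we arrive at a barrier of 6.3 kcal/mol in electronic energy with zero-point energy above the separated molecules at ωB97M-V/def2-TZVP//B3LYP-D3(BJ)/def2-SVP in the gas phase. Going from electronic energy to electronic energy with zero-point energy at B3LYP-D3(BJ)/def2-SVP in the gas phase moves the barrier, counted from the separated molecules, by 0.5 kcal/mol, which counts as about the same.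

Enthalpy comes next, with a barrier of 6.3 kcal/mol in enthalpy above the separated molecules at ωB97M-V/def2-TZVP//B3LYP-D3(BJ)/def2-SVP in the gas phase. Going from electronic energy to enthalpy at B3LYP-D3(BJ)/def2-SVP in the gas phase moves the barrier, counted from the separated molecules, by 0.5 kcal/mol, which counts as about the same.

Then we reach free energy, where the step has a barrier of 17.7 kcal/mol in free energy (harmonic, 1 atm) above the separated molecules at ωB97M-V/def2-TZVP//B3LYP-D3(BJ)/def2-SVP in the gas phase. Going from electronic energy to free energy (harmonic, 1 atm) at B3LYP-D3(BJ)/def2-SVP in the gas phase raises the barrier, counted from the separated molecules, by 11.9 kcal/mol.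

The low modes can be treated another way, and that version stands at a barrier of 19.6 kcal/mol in free energy (low modes after Grimme, 1 atm) above the separated molecules at ωB97M-V/def2-TZVP//B3LYP-D3(BJ)/def2-SVP in the gas phase. Going from electronic energy to free energy (low modes after Grimme, 1 atm) at B3LYP-D3(BJ)/def2-SVP in the gas phase raises the barrier, counted from the separated molecules, by 13.8 kcal/mol.

The standard state is the remaining choice. There the two treatments give a barrier of 15.8 kcal/mol in free energy (harmonic, 1 M) above the separated molecules at ωB97M-V/def2-TZVP//B3LYP-D3(BJ)/def2-SVP in the gas phase and a barrier of 17.7 kcal/mol in free energy (low modes after Grimme, 1 M) above the separated molecules at ωB97M-V/def2-TZVP//B3LYP-D3(BJ)/def2-SVP in the gas phase.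

Next, keep the same geometries and change the method. Side by side, the barrier in electronic energy above the separated molecules in the gas phase, always with the saddle point and the minima on both sides as optimised at B3LYP-D3(BJ)/def2-SVP, comes to 2.6 kcal/mol at B3LYP-D3(BJ)/def2-SVP, 4.0 kcal/mol at B3LYP-D3(BJ)/def2-TZVP, 3.0 kcal/mol at PBE0-D3(BJ)/def2-TZVP and 5.8 kcal/mol at ωB97M-V/def2-TZVP. Two of these can also be read as shifts from the level of the geometry. In electronic energy in the gas phase, the change from B3LYP-D3(BJ)/def2-SVP to B3LYP-D3(BJ)/def2-TZVP//B3LYP-D3(BJ)/def2-SVP raises the barrier, counted from the separated molecules, by 1.4 kcal/mol. In electronic energy in the gas phase, the change from B3LYP-D3(BJ)/def2-SVP to PBE0-D3(BJ)/def2-TZVP//B3LYP-D3(BJ)/def2-SVP moves the barrier, counted from the separated molecules, by 0.4 kcal/mol, which counts as about the same.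

Finally, let us see where the step leads. The path ends with a reaction energy of -96.4 kcal/mol in electronic energy between the minima at the two ends of the path at ωB97M-V/def2-TZVP//B3LYP-D3(BJ)/def2-SVP in the gas phase. The same path also has a reaction energy of -92.4 kcal/mol in electronic energy between the minima at the two ends of the path at B3LYP-D3(BJ)/def2-SVP in the gas phase. The two sides show a reaction energy of -98.9 kcal/mol in electronic energy between the separate, relaxed molecules of the two sides at ωB97M-V/def2-TZVP//B3LYP-D3(BJ)/def2-SVP in the gas phase. The blind forecast of -62.0 kcal/mol for the reaction energy in electronic energy between the separate, relaxed molecules of the two sides at ωB97M-V/def2-TZVP//B3LYP-D3(BJ)/def2-SVP in the gas phase was 36.9 kcal/mol too high.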